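Which bonds have to be made and broken when `COc1ccc([C:4]2=[CH:6][CH2:2][C:7](=[O:5])[CH2:3]2)cc1>>COc1ccc([C:4]([CH:6]=[CH2:2])=[CH2:3])cc1.[C-:7]#[O+:5]` runs from left to right?

Two bonds have to break, C2-C7 and C3-C7, and the drawing shows no new bond between atoms that were apart: every other change is a change of order among atoms already joined. The step drawn here, read from left to right, is a cheletropic loss of carbon monoxide from a cyclic ketone to a diene.

Start with the reactant. It holds a five-membered ring of carbon atoms, with C4, C6, C2, C7 and C3 in that order around the ring. C7 is the carbonyl carbon, double-bonded to O5, and it has a methylene carbon on each side, C2 and C3. The one carbon-carbon double bond of the ring is C4-C6. C3 is joined directly to C4, and C2 to C6. C4 carries a benzene ring with a methoxy group para to C4, and C6 carries one hydrogen. No bond of that benzene ring or its methoxy group is among those that change.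

Now take away C2-C7 and C3-C7. C7 and O5 depart as one unit, carbon monoxide, drawn with a triple bond between C7 and O5, a formal negative charge on C7 and a formal positive charge on O5. The five-membered ring is gone, and an open chain of four carbons remains, running C3, C4, C6, C2. C2-C6 rises to a double bond, C4-C3 rises to a double bond, and C6-C4 drops to a single bond. C2 and C3 are now methylene ends with two hydrogens each, C6 still bears its hydrogen, and C4 its aryl group.

Both barriers are electronic energies in the gas phase, counted from the reactant at its lowest located minimum, on geometries from B3LYP-D3(BJ)/def2-SVP. At M06-2X/def2-TZVP this step's barrier is 54.9 kcal/mol, at ωB97M-V/def2-TZVP 57.0 kcal/mol: a move by +2.1 kcal/mol. Its class, 378 steps computed alike, has a median of +2.4 kcal/mol for that change, with eight of ten from +2.0 kcal/mol to +2.7 kcal/mol: this step lies inside that span. A next step of this class computed alike: its barrier at M06-2X/def2-TZVP plus the class's median, give or take 0.4 kcal/mol, is what to expect at ωB97M-V/def2-TZVP: it held in eight of ten or more of these steps. Held against this step: the sum, 57.3 kcal/mol, lies 0.3 kcal/mol from the barrier at ωB97M-V/def2-TZVP, 57.0 kcal/mol: inside the allowance.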